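Which bonds have to be made and broken in `[N-:8]=[N+:7]=[O:6].O=C1N(C2CC2)C(=O)[CH:1]=[CH:4]1>>O=C1N(C2CC2)C(=O)[C@H:1]2[N:8]=[N:7][O:6][C@@H:4]12`?

The step drawn here, read from left to right, is a 1,3-dipolar cycloaddition of nitrous oxide to an alkene.

Two bonds form: O6-C4 and N8-C1. No bond breaks. O6-N7 drops to a single bond, and C4-C1 drops to a single bond.

What does nitrous oxide bring? Drawn as `[N-:8]=[N+:7]=[O:6]`, it is a chain of three atoms with N7 in the middle. N7 is doubly bonded to each neighbour and carries a positive formal charge. N8 is the terminal nitrogen and carries a negative formal charge. O6 is the terminal oxygen and carries no formal charge. The two ends of the chain, N8 and O6, are the atoms that take up the new bonds.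

What is the alkene? `O=C1[CH:4]=[CH:1]C(=O)N1C1CC1` is a maleimide, a five-membered ring of one nitrogen, two carbonyl carbons and the two alkene carbons C1 and C4. The ring nitrogen lies between the carbonyl carbons and bears a cyclopropyl group.

What sits at the reacting carbons? C1 and C4 are joined by the double bond of the ring, and each carries one hydrogen and one carbonyl carbon. The drawn molecule is the same with the labels C1 and C4 exchanged. The cyclopropyl group stands on neither carbon.

What is new in the product? In `O=C1[C@H:1]2[N:8]=[N:7][O:6][C@H:4]2C(=O)N1C1CC1` a new five-membered ring runs through C1, N8, N7, O6 and C4, and it shares C4-C1 with the imide ring. C1 now bears N8 and C4 now bears O6, each beside its hydrogen, and both carbons are drawn as stereocentres. The new ring holds a nitrogen-nitrogen double bond, and no atom carries a formal charge.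

B3LYP-D3(BJ)/def2-SVP, gas phase, for energies, geometries and harmonic frequencies alike; in this class two molecules meet at the saddle point, and both barriers count from the separated molecules.

Added here is the change in zero-point energy, the energy that a molecule's vibrations keep even at absolute zero.

This reaction's barrier: 24.3 kcal/mol in electronic energy, 25.0 kcal/mol with zero-point energy; the correction is +0.7 kcal/mol.

Four in five of 76 counted reactions of the class show a correction from +0.5 kcal/mol to +1.1 kcal/mol, median +0.8 kcal/mol.

A margin of 0.3 kcal/mol around the electronic barrier plus 0.8 kcal/mol took in at least four in five of these reactions: keep it for a further reaction.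

For this reaction the sum is 25.1 kcal/mol, the computed barrier 25.0 kcal/mol: a gap of 0.1 kcal/mol, inside the margin.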